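`O=[C:9]([CH:1]=[N+:2]=[N-:4])[CH2:3]Cc1ccncc1`

C3-C1 forms, and C3-C9 and C1-N2 break: one new bond, two lost. Those are the marks a synthetic chemist puts on the drawing, and the rest of the job is to see what sits around them.

The starting material is `[N-]=[N+]=CC(=O)CCc1ccncc1`, and with labels it reads `O=[C:9]([CH:1]=[N+:2]=[N-:4])[CH2:3]Cc1ccncc1`. Walk along it from the far end. A pyridine ring carries a two-carbon chain on the ring carbon opposite its nitrogen. The carbon attached to the ring is a plain methylene, and the next one along is a second methylene, C3. C3 is bonded to the carbonyl carbon C9, which holds the oxygen. C9 is also bonded to C1, a carbon with one hydrogen and the carbon end of the diazo group. N2 is the central nitrogen of that group, with a formal positive charge, and N4 is the terminal nitrogen, with a formal negative charge.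

The whole change is written `O=[C:9]([CH:1]=[N+:2]=[N-:4])[CH2:3]Cc1ccncc1>>[N:4]#[N:2].O=[C:9]=[CH:1][CH2:3]Cc1ccncc1`. N2 and N4 leave as a molecule of nitrogen, `N#N`, with a triple bond between them. What remains is the ketene `O=C=CCCc1ccncc1`, labelled `O=[C:9]=[CH:1][CH2:3]Cc1ccncc1`. C9-C1 rises to a double bond, so the oxygen, C9 and C1 now form one unbroken run of double bonds. C9 keeps its oxygen and has C1 as its only carbon neighbour. C1 keeps its hydrogen and now carries C3, and the chain with it. The methylene and the pyridine ring stay attached to C3 as they were drawn, and no bond at the ring nitrogen changes. Every carbon of the starting material ends up in the ketene, and the two formal charges of the diazo group are gone from both products.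

For this reaction's class there is a card, counted over 56 reactions that we computed ourselves; as drawn, each is a Wolff rearrangement, and each has a path that joins its two ends; all of them start from a diazoketone in which a primary carbon shifts (Wolff). The level is ωB97M-V/def2-TZVP//B3LYP-D3(BJ)/def2-SVP in the gas phase, the energies are electronic, and a barrier counts from the minimum at the reactant end of the path. The card's barriers have a median of 34.0 kcal/mol; eight of ten lie between 33.0 kcal/mol and 36.1 kcal/mol. With each member left out in turn, the median of the others misses its barrier by 1.0 kcal/mol on the mean and comes within two kcal/mol for 88% of them. This reaction's own estimate, made without it, is 34.0 kcal/mol. Calculated, the barrier is 35.2 kcal/mol. Against the card's middle eight tenths this barrier lies inside the span. The estimate missed by 1.2 kcal/mol, too low; that is about as large as the card's mean error of 1.0 kcal/mol. At the saddle point, for C3-C1 the card's middle eight tenths run from 2.20 Å to 2.24 Å, the card's estimate is 2.22 Å, the calculated length 2.22 Å; for C3-C9 the card's middle eight tenths run from 1.59 Å to 1.64 Å, the card's estimate is 1.60 Å, the calculated length 1.60 Å; for C1-N2 the card's middle eight tenths run from 2.11 Å to 2.23 Å, the card's estimate is 2.19 Å, the calculated length 2.14 Å. Judged by how far the bond changes have come, the transition state is central.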